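In the reaction as drawn, `[CH2:6]=[CH:4][CH:8]=[CH2:7].c1ccc([C:2](c2ccccc2)=[S:1])cc1>>c1ccc([C:2]2(c3ccccc3)[CH2:6][CH:4]=[CH:8][CH2:7][S:1]2)cc1`, the thiocarbonyl carbon C2 bears two phenyl groups beside its double bond to the sulfur atom S1, and the diene ends C6 and C7 each bear two hydrogen atoms. As drawn, from left to right, this step is a hetero-Diels-Alder reaction of a diene with a thiocarbonyl compound.

The left side holds two molecules. One is buta-1,3-diene, a chain of four carbon atoms in the order C6, C4, C8, C7. In it, C6 is doubly bonded to C4, C8 is doubly bonded to C7, and a single bond links C4 and C8. The inner atoms C4 and C8 carry one hydrogen atom each. The other molecule is thiobenzophenone, in which S1 has C2 as its one neighbour.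

The right side holds a single molecule, built on a six-membered ring of one sulfur atom and five carbon atoms. The ring runs from S1 to C2, C6, C4, C8 and C7, and from there back to S1. Two bonds form. The new bond C6-C2 joins one diene end to the thiocarbonyl carbon. The new bond C7-S1 joins the other diene end to the sulfur atom. C2-S1 drops to a single bond. C6-C4 drops to a single bond, and C8-C7 drops to a single bond. C4-C8 rises to a double bond, the one double bond of the ring. In the product, C2 has four neighbours: two phenyl groups, S1 and C6. It is the one ring carbon that bears no hydrogen, and C6 and C7 are now methylene groups of the ring.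

The geometries come from B3LYP-D3(BJ)/def2-SVP and stay the same at both levels; all energies are electronic energies in the gas phase; a reaction energy is the difference between the separate, relaxed molecules of the two sides. From B3LYP-D3(BJ)/def2-SVP to B3LYP-D3(BJ)/def2-TZVP this step's reaction energy goes from -31.6 kcal/mol to -25.8 kcal/mol, a shift of +5.8 kcal/mol. For this class (160 counted steps), the median shift is +5.4 kcal/mol, with eight of ten between +4.4 kcal/mol and +6.3 kcal/mol; among those counted, this step lies inside that span. Given a further step of the class, the reaction energy at B3LYP-D3(BJ)/def2-TZVP is estimated as the one at B3LYP-D3(BJ)/def2-SVP plus 5.4 kcal/mol, with a margin of 1.0 kcal/mol, as far as that span reaches from the median; what the margin covers is the shift's spread among the counted steps, not the error of either level. On this step: -31.6 kcal/mol plus 5.4 kcal/mol gives -26.2 kcal/mol; the calculation at B3LYP-D3(BJ)/def2-TZVP has -25.8 kcal/mol, a gap of 0.4 kcal/mol, inside the margin; taken over unchanged, the value at B3LYP-D3(BJ)/def2-SVP would lie 5.8 kcal/mol from the one at B3LYP-D3(BJ)/def2-TZVP. For steps of this kind the more reliable ωB97M-V/def2-TZVP puts the reaction energy about 9 kcal/mol lower than B3LYP-D3(BJ)/def2-TZVP does, which would make it about -35 kcal/mol for this step.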